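Two bonds have to be made in `Fc1ccc([N:9]=[N+:6]=[N-:4])cc1.CO[C:1](C)=[CH2:7]>>CO[C@@:1]1(C)[N:4]=[N:6][N:9](c2ccc(F)cc2)[CH2:7]1`: N9-C7 and N4-C1. On the azide side, N9 carries the aromatic ring with its fluorine para to the nitrogen, N6 is the central nitrogen with the formal positive charge, and N4 is the terminal nitrogen with the formal negative charge. On the alkene side, C1 carries a methoxy group and a methyl group, and C7 is a methylene end joined to C1 by the double bond. N9 bonds to C7 and N4 bonds to C1, so the two ends of the azide chain meet the two ends of the alkene and a ring of five atoms closes, made up of C1, N4, N6, N9 and C7. In that ring C7-C1 drops to a single bond and N9-N6 drops to a single bond. The ring as drawn has a double bond between N4 and N6. C1 then bears the methoxy group, the methyl group, N4 and C7, and N9 bears the aromatic ring, N6 and C7. The formal charges of the azide are gone in the ring as drawn. As drawn, from left to right, this step is a 1,3-dipolar cycloaddition of an azide to an alkene.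

In what comes, energies are given in electronic energy at B3LYP-D3(BJ)/def2-SVP in the gas phase and a barrier is counted from the complex of the two partners, unless something else is named. The bond orders are of Wiberg's kind, in the IAO basis. The atoms to watch are N9 and C7 on one side and N4 and C1 on the other. Along N9-C7 and N4-C1, the point at 27% of the stretch of the path in which the bonds change has an electronic energy at B3LYP-D3(BJ)/def2-SVP in the gas phase of 21.4 kcal/mol above the complex of the two partners, with 2.28 Å for N9-C7 (bond order 0.19), 2.35 Å for N4-C1 (0.18). Where on the path does the transition state lie? The transition state lies at 41% of the stretch of the path in which the bonds change. How far have the two forming bonds come at that point? At the transition state the two forming bonds stand, on average, at 34% of their change in bond order; under 40% counts as early and over 60% as late, so it is early; the per cent of the stretch measures something else, the place on the way. How high is the transition state? The calculation gives a barrier of 23.2 kcal/mol at B3LYP-D3(BJ)/def2-SVP in the gas phase, in electronic energy, above the complex of the two partners. Beside it stands a barrier of 27.4 kcal/mol at ωB97M-V/def2-TZVP//B3LYP-D3(BJ)/def2-SVP in the gas phase, in electronic energy, above the complex of the two partners. The path has a single stage.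

The same four atoms, N9, C7, N4 and C1, are the ones to look at next. For these atoms, the point at 74% of the stretch of the path in which the bonds change has an electronic energy at B3LYP-D3(BJ)/def2-SVP in the gas phase of 10.0 kcal/mol above the complex of the two partners, with 1.80 Å for N9-C7 (bond order 0.74), 1.83 Å for N4-C1 (0.70). From the point at 74% of that stretch the energy has 31.6 kcal/mol yet to fall to the minimum at the product end of the path. The whole step has a reaction energy of -21.6 kcal/mol at B3LYP-D3(BJ)/def2-SVP in the gas phase, in electronic energy, between the minima at the two ends of the path.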